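Let us stand at the board with what the forecaster could see: the drawn structures and the bonds that change. What it could not see was any number from the calculation. We write the reaction up in full: `C(NC([c:7]1oc(cc([c:4]1[O-:3])=O)C)=O)c1ccc(F)cc1.C([CH2:6][Br:5])=C>>[CH2:6](C=C)[O:3][c:4]1c(cc(C)o[c:7]1C(=O)NCc1ccc(F)cc1)=O.[Br-:5]`.

The change drawn is a halide displacement at carbon by an aryloxide.

Reading the drawing, O3 is the charged oxygen on C4 of the six-membered ring, C7 next to C4 carries the amide group, and C6 is the methylene carbon bonded to Br5. O3-C6 forms and C6-Br5 breaks.

The forecaster reasoned that O3 would be a weak nucleophile. It mistakenly reasoned that the charge on O3 would be spread into the ring carbonyl (that group is cross-conjugated, and the charge spreads toward C7 instead), and it expected the amide carbonyl on C7 to reduce the basicity further. The forecaster expected the vinyl group to lower the barrier relative to a simple primary bromide. The forecaster reasoned that the electronic energy of the transition state would stay close to that of the separate species, and that joining two species into one would add a free energy cost. The forecaster inferred a barrier from those two terms. The forecaster expected only a moderately exothermic reaction, because a stabilized oxyanion would be traded for a bare bromide. The forecaster inferred a transition state central to somewhat late, and it expected C6-Br5 stretched and O3-C6 partly formed.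

Now we turn to the calculation.

The neural network potential OrbMol v2 gave coordinates and energies.

From here on, counting starts at the separated molecules, in gas-phase free energy (1 atm, 298 K, Grimme's treatment of low modes), unless noted.

How high does this step stand? We write down a 15.5 kcal/mol barrier; the blind forecast of 15.0 kcal/mol for the barrier turned out 0.5 kcal/mol too low. The barrier is that of a single initial conformer.

For the balance between the two sides of the drawing we note a reaction energy that comes to -1.7 kcal/mol between the isolated, relaxed molecules of both sides.

Now we look at the transition state itself. Around C6 the computed structure has O3-C6-Br5 at 166° at the saddle.

For the electronic side of the picture we need one convention: Wiberg bond orders and charges were computed with GFN2-xTB.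

What do the ring atoms next to O3 show? We find a bond order of 1.40 for C4-O3 at the saddle point and a bond order of 1.38 for C4-C7.

Then the two partners: the substrate has given up charge at the saddle point, and the allyl bromide has taken up charge at the transition state.

Let us take the new carbon-oxygen contact. The calculation gives O3-C6 of length 1.98 Å at the saddle point; the forecast of 2.00 Å for O3-C6 was 0.02 Å too long.

The same contact carries a bond order of 0.31 for O3-C6.

In the product we read O3-C6 at 1.44 Å in the path's last minimum.

That leaves the carbon-bromine bond at C6. At the transition state it carries a bond order of 0.41 for C6-Br5 at the saddle point.

Its lengths go on the board side by side, C6-Br5 at 1.99 Å at the reactant end and C6-Br5 at 2.57 Å in the transition state.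

The forecast of 2.38 Å for C6-Br5 turned out 0.19 Å too short. The potential approximates ωB97M-V with def2-TZVPD.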